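`COC(=O)C[N+:1]([B-:6](F)(F)[CH2:3][CH:4]=[CH2:7])=[CH2:9]>>COC(=O)C[N:1]([B:6](F)F)[CH2:9][CH2:7][CH:4]=[CH2:3]`

`C[N+:1]([B-:6](F)(F)[CH2:3][CH:4]=[CH2:7])=[CH2:9]>>C[N:1]([B:6](F)F)[CH2:9][CH2:7][CH:4]=[CH2:3]`

One class holds both reactions shown: taken from left to right as drawn, either one is a transfer of the allyl group from boron to the imine carbon within the adduct of an allylborane with an imine, over a ring of six, giving an aminoborane.

The (methoxycarbonyl)methyl member and the methyl member have the same reacting atoms and the same change of bonds, so one account serves for both. On the left-hand side, N1 bears a positive formal charge and B6 a negative one. N1 is doubly bonded to the methylene carbon C9 and singly bonded to B6, and B6 carries two fluorine atoms and an allyl chain attached through C3, with its double bond between C4 and C7. On the right-hand side, neither N1 nor B6 has a formal charge, B6 is three-coordinate, and N1 carries a four-carbon chain running C9, C7, C4, C3, which ends in a terminal double bond. C7-C9 is the new bond, and C3-B6 is lost. C4-C3 rises to a double bond, while C7-C4 and N1-C9 each drop to a single bond. The one group that is changed stands on N1: a (methoxycarbonyl)methyl group in the (methoxycarbonyl)methyl member, a methyl group in the methyl member. On both sides it sits on N1, an atom whose bonds change, and the ester part of the (methoxycarbonyl)methyl group lies further off, beyond a methylene carbon.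

Only the level changes; the reaction energies stay electronic and in the gas phase; the four numbers rest on the structures optimised at B3LYP-D3(BJ)/def2-SVP; a reaction energy is, for both members, the difference between the reactant and the product, each at its lowest located minimum, left-hand side subtracted from right-hand side; a difference of 1.0 kcal/mol or less is too close to call; above that, the lower reaction energy is the more negative or less positive one.

Taken at B3LYP-D3(BJ)/def2-SVP, the reaction energy is -25.7 kcal/mol in the (methoxycarbonyl)methyl member's case and -23.6 kcal/mol in the methyl member's: the (methoxycarbonyl)methyl member is lower in reaction energy by 2.1 kcal/mol.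

The (methoxycarbonyl)methyl member's reaction energy at B3LYP-D3(BJ)/def2-TZVP amounts to -25.6 kcal/mol, the methyl member's to -23.4 kcal/mol: a difference of 2.2 kcal/mol, and the (methoxycarbonyl)methyl member lies lower.

Run the methyl member's reaction forwards and the (methoxycarbonyl)methyl member's backwards, on paper: the energy of that exchange is the methyl member's reaction energy less the (methoxycarbonyl)methyl member's.

On going from B3LYP-D3(BJ)/def2-SVP to B3LYP-D3(BJ)/def2-TZVP the reaction energy of the (methoxycarbonyl)methyl member shifts by +0.1 kcal/mol, the one of the methyl member by +0.2 kcal/mol; that takes the difference from +2.1 kcal/mol to +2.2 kcal/mol: a change of 0.1 kcal/mol.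

From 134 reactions of this class 182 pairs were formed and counted: this change of level shifts a reaction energy by 0.9 kcal/mol and the difference within a pair by 0.4 kcal/mol, median sizes; in eight pairs out of ten the difference changes by at most 0.8 kcal/mol; 102 pairs can be ranked at B3LYP-D3(BJ)/def2-SVP, and at B3LYP-D3(BJ)/def2-TZVP the ranking is unchanged in 90, reversed in none and lost, as too close, in 12; this pair was itself counted for the class.

On a further pair from this class, estimate the difference at B3LYP-D3(BJ)/def2-TZVP by the one at B3LYP-D3(BJ)/def2-SVP; eight times out of ten the two lie within 0.8 kcal/mol; in 90 of the 102 ranked pairs the lower member stays the same; a difference changes by 0.4 kcal/mol in the median, a reaction energy on its own shifts by 0.9 kcal/mol: at least twice as much; the counts compare one setting with the other and give no verdict on either level.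

Held against that rule, this pair's difference changes by 0.1 kcal/mol, within the rule's 0.8 kcal/mol; and the (methoxycarbonyl)methyl member keeps the lower reaction energy from B3LYP-D3(BJ)/def2-SVP to B3LYP-D3(BJ)/def2-TZVP.

How often such an estimate holds was counted on some computed cases of the class; for further cases it may hold less often.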